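A: Here is the drawing: `COc1cccc(-c2c[n:1][c:3]([NH:6][C:7]([c:2]3ccc(F)cc3)=[O:5])n2C)c1`. Begin at the methoxy group on the benzene ring; that ring carries the imidazole, whose C3 sits between N1 and the methylated ring nitrogen and bears N6. N6 holds H6 and joins C7, and C7 holds O5 and the fluorophenyl ring through C2.

B: The moving part is C7-N6. The motion is a rotation about the carbon-nitrogen bond of an N-aryl amide.

A: It turns while every bond stays in place. OrbMol v2, a neural network potential, gave the numbers. Ahead of those numbers stood a blind forecast.

B: The forecaster saw only the drawing and the motion, and took the start for the usual secondary amide arrangement, with H6 opposite O5 and C3 beside O5, and the end for the less favoured form, in which the imidazole and the fluorophenyl ring crowd each other. It reasoned that at the start the imidazole turns N1 away from O5 to avoid lone-pair repulsion, which brings the methyl group on the ring nitrogen against O5 in a mild clash and trims the usual preference, leaving the end only somewhat higher. It added that the end gains a little from a weak contact between N1 and an ortho hydrogen of the fluorophenyl ring. The barrier, it thought, comes from breaking the conjugation of nitrogen with the carbonyl, and it judged this cheaper than in a simple alkyl amide, since the nitrogen lone pair is partly shared with the heteroaryl ring and the benzoyl ring donates into the carbonyl. At the saddle point it pictured N6 pyramidalising while its lone pair still conjugates with the imidazole. It also pictured the axis losing its partial double-bond character and stretching.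

A: Now the calculation. The measure is electronic energy in the gas phase, the zero the start. The turn about C7-N6 meets a 13.8 kcal/mol barrier. Only one starting conformer was followed. The guess for the barrier, 15.0 kcal/mol, lay 1.2 kcal/mol too high.

B: And the two ends?

A: 0.3 kcal/mol parts the two ends, which count as level. On end minus start the forecaster said 3.0 kcal/mol, which is 2.7 kcal/mol too high.

B: What happens along the axis?

A: C7-N6 is 1.37 Å in the starting form, 1.45 Å at the top of the barrier and 1.38 Å in the final form. For the axis at the saddle point the guess was 1.43 Å, 0.02 Å too short. At the top of the barrier C7-O5 comes to 1.20 Å; it is 1.22 Å in the starting form and 1.21 Å in the final form. C7-C2 goes from 1.50 Å in the starting form to 1.48 Å at the top of the barrier and to 1.50 Å in the final form. C7-C2 turns as well on the way.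

B: And around N6?

A: The sum of the three bond angles at N6 goes from 356° in the starting form to about 335° at the top of the barrier and to 360° in the final form. In the starting form the departure from flat about C3-N6 is about 65°, at the top of the barrier about 80°, in the final form about 70°. So large a twist at the top of the barrier goes against the guess that the lone pair of N6 still conjugates with the imidazole there.

B: Which way do the groups on N6 go?

A: The side of O5 is held by C3 in the starting form and by H6 in the final form. The dihedral angle O5-C7-N6-H6 goes from about -175° in the starting form to 69° at the top of the barrier and to about 10° in the final form. The torsion angle O5-C7-N6-C3 reads -58° at the top of the barrier, against about -20° in the starting form and about -175° in the final form. At the top of the barrier both groups on N6 lean toward O5, one on each face of the carbonyl plane. Only one of the two ways over the top was computed.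

B: And where do those numbers come from?

A: The potential learned from ωB97M-V/def2-TZVPD.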